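The forecaster thought at once of a carbon hopping across a cumulated system. The drawn structures give the frame. In the reactant `C=[C:4]=[C:1](C)[C:6]1(C)C=[CH:3]1` the quaternary ring carbon C6 bears a methyl group and is joined through C1 to the allene, whose central carbon is C4. In the product `C=[C:4]1[C:1](C)=[C:6](C)C=[CH:3]1` a ring of five carbons carries a methylene group outside the ring at C4. For this to happen C6-C3 breaks and C3-C4 forms, and the reacting atoms C1, C4, C3 and C6 make up a ring of four at the saddle point.

The forecaster reasoned that the three-membered ring, with its double bond, should give way cheaply. It reasoned that stretching the ring bond would cost little energy, and that the release would come soon along the path. The forecaster argued that the central allene carbon should be open to attack, and that the conjugated five-membered product should lie at much lower energy than the reactant. From this driving force the forecaster concluded that the transition state would be early. The breaking bond was expected to be only moderately stretched there, while the forming bond was expected to be still long. The forecaster thought that the two methyl groups would stabilise the radical or allylic character developing at C1 and C6, but it was mistaken about C1, the middle carbon of an allyl unit that carries radical character at its ends, C6 and C4. Weighing the intrinsic cost of such a shift against these gains, it guessed a barrier that would be easy to cross.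

Now the calculation, beginning with geometry. The saddle point carries a single imaginary frequency of 480i cm-1, and its reacting bonds stand at 2.45 Å for C3-C4 and 2.01 Å for C6-C3 at the transition state. For reference, the ring bond begins from a C6-C3 distance of 1.51 Å at the reactant end of the path, and the new bond ends at a C3-C4 distance of 1.48 Å at the product end of the path. A convention is needed for what follows: by bond order is meant the Wiberg bond order in the IAO basis, by charge the IAO charge, at B3LYP-D3(BJ)/def2-SVP. The calculation gives a bond order of 0.51 for C6-C3 at the transition state and a bond order of 0.23 for C3-C4. On the average of both, the two forming and breaking bonds have made 34% of their change in bond order on average. The calculation also finds that along the path the bonds change in one stage.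

The energies come next, and here energies are given in electronic energy at M06-2X/def2-TZVP//B3LYP-D3(BJ)/def2-SVP in the gas phase, unless something else is named, and a barrier is counted from the minimum at the reactant end of the path. The calculation gives a reaction energy of -65.1 kcal/mol in electronic energy between the minima at the two ends of the path at M06-2X/def2-TZVP//B3LYP-D3(BJ)/def2-SVP in the gas phase. The climb to the saddle point comes out as a barrier of 46.0 kcal/mol in electronic energy above the minimum at the reactant end of the path at M06-2X/def2-TZVP//B3LYP-D3(BJ)/def2-SVP in the gas phase.

The verdicts can be taken item by item. On the position of the saddle point: the blind forecast that the transition state would be early holds: the transition state is early. On the forming bond: the blind forecast of 2.30 Å for C3-C4 at the transition state came out 0.15 Å too short, which counts as a hit. On the breaking bond: the forecast of 2.02 Å for C6-C3 came out 0.01 Å too long, which counts as a hit. On the energy of activation: the blind forecast of 22.0 kcal/mol for the barrier in electronic energy above the minimum at the reactant end of the path at M06-2X/def2-TZVP//B3LYP-D3(BJ)/def2-SVP in the gas phase came out 24.0 kcal/mol too low.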